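What does this sulfur compound do to its bonds in this step, and how high is the barrier on the way?

Good question. Let us read the drawing slowly, go from the structures towards the energies, and take one thing at a time. Here is the reaction: `C/[C:2]([CH3:1])=[S+:8]/[C-:4]1CCC1>>C[C:2](=[CH2:1])[S:8][CH:4]1CCC1`.

On the left side, C2 carries two methyl groups, and C1 is the carbon of one of them. H1 is one of the hydrogens on C1. C2 is double-bonded to S8, and S8 bears the formal positive charge. S8 is also bonded to C4, which bears the formal negative charge and carries no hydrogen as drawn. C4 belongs to a ring. That ring is made of four carbons.

On the right side, the former H1 is bonded to C4, C1 is a methylene end double-bonded to C2, and neither S8 nor C4 bears a formal charge. S8 is still bonded to both C2 and C4. Comparing the two sides, one bond forms, H1-C4, and one breaks, H1-C1. C1-C2 rises to a double bond, and C2-S8 drops to a single bond. H1 leaves C1 and arrives at C4, and C2 and S8 lie between those two carbons in the chain.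

As drawn, from left to right, this step is a 1,4-shift of a hydrogen in a thiocarbonyl ylide, from an alkyl group on one ylide carbon to the other ylide carbon, giving a vinyl sulfide.

This is one of two possible 1,4-hydrogen shifts of this thiocarbonyl ylide, and the other was not computed.

We need two conventions before any numbers. Unless something else is named, an energy here is an electronic energy at B3LYP-D3(BJ)/def2-SVP in the gas phase, and a barrier is counted from the minimum at the reactant end of the path. By bond order is meant the Wiberg bond order in the IAO basis.

With those in hand, we can walk along the path from the reactant end. Keep your eye on H1 and its bonds to C1 and C4: 51% into the stretch of the path in which the bonds change, the electronic energy at B3LYP-D3(BJ)/def2-SVP in the gas phase stands at 12.3 kcal/mol above the minimum at the reactant end of the path; H1-C4 is 1.83 Å long (bond order 0.18), H1-C1 is 1.18 Å long (0.76).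

Now we come to the saddle point of the climb. Where does the transition state lie? The transition state comes at 61% of the stretch of the path in which the bonds change. For that point the calculation gives a barrier in electronic energy above the minimum at the reactant end of the path at B3LYP-D3(BJ)/def2-SVP in the gas phase that comes to 13.9 kcal/mol. Right beside it stands a barrier in electronic energy above the minimum at the reactant end of the path at ωB97M-V/def2-TZVP//B3LYP-D3(BJ)/def2-SVP in the gas phase that comes to 15.1 kcal/mol.

How far have the bond changes come there? Judged by how far the bond changes have come at the transition state, 38% on average (under 40% early, over 60% late), the transition state is early; the per cent of the stretch says where it lies on the way, which is another measure.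

And do H1-C1 and H1-C4 change together or one after the other? Along the path H1-C1 and H1-C4 change together. Along the path the bonds change in one stage.

Now look once more at H1-C4 and H1-C1, with H1 on its way to C4: 98% into the stretch of the path in which the bonds change, the electronic energy at B3LYP-D3(BJ)/def2-SVP in the gas phase stands at 18.4 kcal/mol below the minimum at the reactant end of the path; H1-C4 is 1.11 Å long (bond order 0.88), H1-C1 is 1.97 Å long (0.05).

At 98% of that stretch the path is not yet at its end: the energy there lies 20.6 kcal/mol above the minimum at the product end of the path. The step has a reaction energy in electronic energy between the minima at the two ends of the path at B3LYP-D3(BJ)/def2-SVP in the gas phase that comes to -39.0 kcal/mol.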